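`N#Cc1cccc([CH2:5][CH2:8][O:4][CH:1]=[O:2])c1`

The ester oxygen O4 of `N#Cc1cccc([CH2:5][CH2:8][O:4][CH:1]=[O:2])c1` sits on a methylene carbon, C8, and next to C8 stands a second methylene carbon, C5, which bears the benzene ring. That six-membered ring carries a cyano group at the position meta to the two-carbon chain. On the other side of O4 stands the formyl carbon C1, which bears one hydrogen and the carbonyl oxygen O2. The reacting atoms therefore lie along an open chain as drawn: H5 on C5, then C8, O4, C1 and, at its end, O2. With all of these atoms except the hydrogen labelled, the step is written `N#Cc1cccc([CH2:5][CH2:8][O:4][CH:1]=[O:2])c1>>N#Cc1cccc([CH:5]=[CH2:8])c1.[O:4]=[CH:1][OH:2]`. The step drawn here, read from left to right, is an ester pyrolysis (syn elimination of an acid from a carboxylic or carbonic ester).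

One molecule gives two. H5 is bonded to C5 in the reactant and to O2 in the product: the H5-C5 bond breaks and the H5-O2 bond forms. The C8-O4 bond also breaks, and this cut separates the formate unit from the two-carbon chain. At the saddle point the reacting atoms form a ring of six atoms: C5, H5, O2, C1, O4 and C8. The benzene ring, the cyano group and the hydrogen on C1 take part in none of these bond changes. In `[CH2:8]=[CH:5]c1cccc(C#N)c1` the C5-C8 bond has risen to a double bond, a new vinyl group on the ring, with one hydrogen left on C5 and two on C8. In `[O:4]=[CH:1][OH:2]`, formic acid, the O4-C1 bond has risen to a double bond and the C1-O2 bond has dropped to a single bond: O4 is now the carbonyl oxygen, and O2 bears the former H5.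

In this class one molecule passes through the saddle point; level, geometries and harmonic frequencies: B3LYP-D3(BJ)/def2-SVP; an ideal gas, 298.15 K, 1 atm; barriers count from the reactant at its lowest located minimum. From electronic to Gibbs free energy a barrier adds three changes: zero-point energy, thermal enthalpy, and entropy times minus the temperature. 45.5 kcal/mol in electronic energy, 41.4 kcal/mol in free energy: a correction of -4.1 kcal/mol. 208 reactions of the class are counted: their median correction is -4.8 kcal/mol, and four of five run from -5.8 kcal/mol to -3.8 kcal/mol; here it lies inside that range. Taking 4.8 kcal/mol off the electronic barrier of each of these reactions gave the one in free energy to within 1.0 kcal/mol in at least four cases in five: the margin to keep. Here: 40.7 kcal/mol with the median correction, 41.4 kcal/mol by the calculation: 0.7 kcal/mol apart, inside the margin.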